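The reactant `CC[S+:7]([CH-:8]c1ccc(F)cc1)[CH2:6][CH3:4]` has a sulfur centre, S7, with a formal positive charge, and S7 bears two ethyl groups and the carbon C8. C8 has a formal negative charge and carries one hydrogen and a para-fluorophenyl ring. The reaction as drawn is `CC[S+:7]([CH2:6][CH3:4])[CH-:8]c1ccc(F)cc1>>[CH2:4]=[CH2:6].CC[S:7][CH2:8]c1ccc(F)cc1`. As drawn, from left to right, this step is an alpha',beta elimination of a free sulfonium ylide over five centres, the ylide carbon taking the beta hydrogen, giving an alkene and a sulfide. The reacting atoms of the ethyl group are its methylene carbon C6, bonded to S7, and its methyl carbon C4, which carries H4 and two further hydrogens. H4 is the beta hydrogen that C8 takes, and C8 is bonded directly to S7. The C4-H4 bond breaks and the C6-S7 bond breaks, while the C8-H4 bond forms. One product is ethene, `[CH2:4]=[CH2:6]`, in which C4-C6 rises to a double bond. The other is the neutral sulfide `CC[S:7][CH2:8]c1ccc(F)cc1`, in which S7 bears only the remaining ethyl group and C8, and C8 bears the former H4, its original hydrogen and the ring. In the steps of this class one molecule passes through the saddle point; either barrier is a height above the reactant at its lowest located minimum; energies, harmonic frequencies and geometries are from B3LYP-D3(BJ)/def2-SVP, gas phase. The zero-point energy is the vibrational energy left at absolute zero; the saddle point's share less the starting point's is added to the electronic barrier. With zero-point energy the barrier of this step reads 10.6 kcal/mol, in electronic energy 13.0 kcal/mol: they differ by the correction, -2.4 kcal/mol. 62 steps of the class are counted: their median correction is -2.2 kcal/mol, and four of five run from -2.4 kcal/mol to -1.9 kcal/mol; this step's correction lies at the lower end of that range. Taking 2.2 kcal/mol off the electronic barrier of each of these steps gave the one with zero-point energy to within 0.3 kcal/mol in at least four cases in five: the margin to keep. Here: 10.8 kcal/mol with the median correction, 10.6 kcal/mol by the calculation: 0.2 kcal/mol apart, inside the margin. With the geometries unchanged, a better level, ωB97M-V/def2-TZVP, gives this step an electronic barrier of 22.5 kcal/mol.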